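Question: for the step `O=[N+]([O-])/[CH:7]=[CH:4]/[CH:6]=[CH2:2].c1coc(C[CH:1]=[O:3])c1>>O=[N+]([O-])[C@H:7]1[CH:4]=[CH:6][CH2:2][O:3][C@@H:1]1Cc1ccco1`, how high is the barrier, and how far does that number differ from one level of theory to the next?

The ring of atoms in which the bonds change runs from C7 through C4, C6, C2, O3 and C1 back to C7, and at the saddle point these six reacting atoms form it, in an exo arrangement. C7 carries the nitro group, C2 is the methylene end of the chain of four carbons, and C1 with O3 is the aldehyde group, which holds a furan ring through one methylene group. Two bonds form: C7-C1 is a new bond, and C2-O3 is a new bond. C4-C6 rises to a double bond, C7-C4 drops to a single bond, C6-C2 drops to a single bond, and C1-O3 drops to a single bond. The step drawn here, read from left to right, is a hetero-Diels-Alder reaction of a diene with a heterodienophile.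

The saddle point and the minima on both sides were optimised at B3LYP-D3(BJ)/def2-SVP in the gas phase, and every other level in this answer is a single point on those geometries. Three things are open. What barrier does each level assign to this one saddle point? What reaction energy does each assign to the step? By how much does each barrier stand apart from the one at the level of the geometry?

Unless something else is named, an energy here is an electronic energy at B3LYP-D3(BJ)/def2-SVP in the gas phase and a barrier is counted from the separated molecules. The level of the geometry gives a 15.2 kcal/mol barrier in electronic energy above the separated molecules at B3LYP-D3(BJ)/def2-SVP in the gas phase. Three of the other levels share one functional name and differ in basis set. The first of them yields a 17.4 kcal/mol barrier in electronic energy above the separated molecules at M06-2X/6-31G(d)//B3LYP-D3(BJ)/def2-SVP in the gas phase. The second yields a 19.6 kcal/mol barrier in electronic energy above the separated molecules at M06-2X/6-311+G(d,p)//B3LYP-D3(BJ)/def2-SVP in the gas phase. The third yields a 21.6 kcal/mol barrier in electronic energy above the separated molecules at M06-2X/def2-TZVP//B3LYP-D3(BJ)/def2-SVP in the gas phase. Two levels remain, each with a functional of its own. The fourth returns a 13.8 kcal/mol barrier in electronic energy above the separated molecules at PBE0-D3(BJ)/def2-SVP//B3LYP-D3(BJ)/def2-SVP in the gas phase. The fifth returns a 21.6 kcal/mol barrier in electronic energy above the separated molecules at ωB97M-V/def2-TZVP//B3LYP-D3(BJ)/def2-SVP in the gas phase.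

Now the two sides of the equation, in the same order of levels. The level of the geometry gives a reaction energy of -26.6 kcal/mol in electronic energy between the separate, relaxed molecules of the two sides at B3LYP-D3(BJ)/def2-SVP in the gas phase. The first single point yields a reaction energy of -33.8 kcal/mol in electronic energy between the separate, relaxed molecules of the two sides at M06-2X/6-31G(d)//B3LYP-D3(BJ)/def2-SVP in the gas phase. The second yields a reaction energy of -30.4 kcal/mol in electronic energy between the separate, relaxed molecules of the two sides at M06-2X/6-311+G(d,p)//B3LYP-D3(BJ)/def2-SVP in the gas phase. The third yields a reaction energy of -28.2 kcal/mol in electronic energy between the separate, relaxed molecules of the two sides at M06-2X/def2-TZVP//B3LYP-D3(BJ)/def2-SVP in the gas phase. The fourth returns a reaction energy of -34.6 kcal/mol in electronic energy between the separate, relaxed molecules of the two sides at PBE0-D3(BJ)/def2-SVP//B3LYP-D3(BJ)/def2-SVP in the gas phase. The fifth returns a reaction energy of -28.3 kcal/mol in electronic energy between the separate, relaxed molecules of the two sides at ωB97M-V/def2-TZVP//B3LYP-D3(BJ)/def2-SVP in the gas phase.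

Last come the shifts against the level of the geometry, again in that order. For the first single point, from B3LYP-D3(BJ)/def2-SVP to M06-2X/6-31G(d)//B3LYP-D3(BJ)/def2-SVP the barrier, counted from the separated molecules, rises by 2.2 kcal/mol; both barriers are in electronic energy in the gas phase. For the second, from B3LYP-D3(BJ)/def2-SVP to M06-2X/6-311+G(d,p)//B3LYP-D3(BJ)/def2-SVP the barrier, counted from the separated molecules, rises by 4.4 kcal/mol; both barriers are in electronic energy in the gas phase. For the third, from B3LYP-D3(BJ)/def2-SVP to M06-2X/def2-TZVP//B3LYP-D3(BJ)/def2-SVP the barrier, counted from the separated molecules, rises by 6.4 kcal/mol; both barriers are in electronic energy in the gas phase. For the fourth, from B3LYP-D3(BJ)/def2-SVP to PBE0-D3(BJ)/def2-SVP//B3LYP-D3(BJ)/def2-SVP the barrier, counted from the separated molecules, falls by 1.4 kcal/mol; both barriers are in electronic energy in the gas phase. For the fifth, from B3LYP-D3(BJ)/def2-SVP to ωB97M-V/def2-TZVP//B3LYP-D3(BJ)/def2-SVP the barrier, counted from the separated molecules, rises by 6.4 kcal/mol; both barriers are in electronic energy in the gas phase.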